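The bonds to make and rework in `N[c:9]1[n:8][nH][c:4](N)[c:2]1N>>N[C:9]1=[C:2](N)[C:4]2(N)N[N:8]12` are C4-N8, C4-C2, C9-C2 and C9-N8. A carbon-nitrogen bond forms, an aromatic carbon-carbon bond becomes a double bond, an aromatic carbon-carbon bond becomes a single bond, two aromatic carbon-nitrogen bonds become single bonds and an aromatic nitrogen-nitrogen bond becomes a single bond: this pattern the step shares with the other members of its class, steps that start from one molecule, all from two public data sets, all recomputed at one level. Of a structure only the changing bonds, and which of them have an atom in common, decide on membership; 10 non-hydrogen atoms is the largest member's size.

What is the starting molecule? It is a triaminopyrazole: an aromatic ring of five atoms that runs C9, N8, a nitrogen bearing hydrogen, C4, C2 and back to C9. An amino group sits on each of the three ring carbons. N8 has two ring neighbours, C9 and the hydrogen-bearing nitrogen, and carries no hydrogen.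

Where do the two ends of the new bond stand? C4 and N8 are both bonded to the hydrogen-bearing nitrogen and have no bond to each other.

What changes between the labelled atoms? C4-N8 forms. C9-C2 rises to a double bond, while C4-C2 and C9-N8 each drop to a single bond.

What is new in the product? It holds a three-membered ring of C4, N8 and the hydrogen-bearing nitrogen, fused along C4-N8 to a four-membered ring of C4, N8, C9 and C2. C4 now bears four single bonds, one of them to its amino group, and N8 bears three single bonds. C9 and C2 share the double bond, and each keeps an amino group.

Both barriers count from the minimum at the reactant end of the path, at B3LYP-D3(BJ)/def2-SVP, with geometries and harmonic frequencies of that level, as an ideal gas at 298.15 K and 1 atm; in this class one molecule passes through the saddle point. Zero-point energy, thermal enthalpy and entropy all change on the way up; the first two changes, and minus the temperature times the third, make the electronic barrier a free energy of activation. This step has an electronic barrier of 83.7 kcal/mol; in free energy it stands at 81.9 kcal/mol: a correction of -1.8 kcal/mol. Four in five of 54 counted steps of the class show a correction from -3.5 kcal/mol to -1.8 kcal/mol, median -2.9 kcal/mol; this step's correction lies at the upper end of that range. An estimate for a further step of the class: its electronic barrier with 2.9 kcal/mol taken off, give or take 1.1 kcal/mol; at least four counted steps in five bear that out. 83.7 kcal/mol less 2.9 kcal/mol leaves 80.8 kcal/mol; computed: 81.9 kcal/mol; the gap, 1.1 kcal/mol, lies inside the margin.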